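Question: what can be said about the barrier of `C/[C:3](N)=[C:1](\N)[CH2:7][CH:5]=O>>C[C@@:3](N)([CH:5]=O)[C:1](N)=[CH2:7]` before anything is computed for this molecule, and how near does such a statement come to the calculation?

The answer starts from the drawings. The reactant `C/[C:3](N)=[C:1](\N)[CH2:7][CH:5]=O` carries its aldehyde carbon C5 on the methylene carbon C7. C7 is joined to C1, and C1 is drawn with a double bond to C3. Both C1 and C3 bear an amino group, and C3 bears a methyl group as well. In the product `[CH2:7]=[C:1](N)[C@:3](C)(N)[CH:5]=O` the aldehyde carbon stands on C3. C3-C5 forms and C7-C5 breaks. C7-C1 rises to a double bond, and C1-C3 drops to a single bond. The formyl group moves from one end of the three-carbon unit C7, C1, C3 to the other, and the reacting atoms form a ring of four atoms at the transition state.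

To which set of reactions does this step belong, and what do its members share? The members of the class share this much: C3-C5 forms, C7-C5 breaks, and C7-C1 and C1-C3 change their bond order, from one reactant molecule, in the RGD1 data set, computed anew at B3LYP-D3(BJ)/def2-SVP. Nothing else is shared by rule. The numbers of the class are counted over 55 of the reactions of this class from the RGD1 data set that we have computed anew, each with a path of our own that joins its two ends.

An energy needs its convention: barriers are counted from the minimum at the reactant end of the path; unless something else is named they are given in electronic energy, in the gas phase, at ωB97M-V/def2-TZVP//B3LYP-D3(BJ)/def2-SVP.

How close does such a card come when it is tried on its own members? The test yields a mean absolute error of 13.1 kcal/mol for the card's own estimate of the barrier in electronic energy (the median of the other members), each member left out in turn. As a count, for 7% of the members the left-out estimate lies within two kcal/mol of the calculated barrier.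

Where does the anchor lie? The card has a median barrier of the class of 66.0 kcal/mol in electronic energy above the minimum at the reactant end of the path.

What follows from it for the present molecule? Here the class card's estimate of 66.2 kcal/mol for the barrier in electronic energy above the minimum at the reactant end of the path at ωB97M-V/def2-TZVP//B3LYP-D3(BJ)/def2-SVP in the gas phase, made without this reaction, came out 19.1 kcal/mol too high.

The saddle point located for this molecule itself has a 47.1 kcal/mol barrier in electronic energy above the minimum at the reactant end of the path at ωB97M-V/def2-TZVP//B3LYP-D3(BJ)/def2-SVP in the gas phase. Between the two minima the calculation finds a reaction energy of 2.8 kcal/mol in electronic energy between the minima at the two ends of the path at ωB97M-V/def2-TZVP//B3LYP-D3(BJ)/def2-SVP in the gas phase.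

The lengths remain. How long is the forming bond at the saddle points of the class? The card holds a median C3-C5 length of 1.96 Å at the transition states of the class, between a 10th-percentile C3-C5 length of 1.73 Å and a 90th-percentile C3-C5 length of 2.38 Å. For the breaking bond it holds a 90th-percentile C7-C5 length of 2.33 Å.

What do these lengths give for the present case? For the forming bond, the class card's estimate of 1.98 Å for C3-C5 at the transition state, made without this reaction, came out 0.16 Å too long. For the breaking bond, the class card's estimate of 1.96 Å for C7-C5 at the transition state, made without this reaction, came out 0.14 Å too long. The optimised saddle point of this molecule has 1.82 Å for C3-C5 and 1.82 Å for C7-C5 at the transition state.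

How far have the two bonds changed there? For that question, by bond order is meant the Wiberg bond order in the IAO basis, at B3LYP-D3(BJ)/def2-SVP. On this measure C3-C5 is further along than C7-C5 at the transition state, and this is a central transition state.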